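The question is how high the barrier of the step `COC[C:6]#[C:1][CH2:5][O:7][C:2](C)=[CH2:3]>>COC[C:6]([CH2:3][C:2](C)=[O:7])=[C:1]=[CH2:5]` is, how long the forming and breaking bonds are at the transition state, and where on the path that transition state lies.

The forecaster pictured the six atoms C3, C2, O7, C5, C1 and C6 as a cyclic array. As drawn, from left to right, this step is a propargyl Claisen-type [3,3]-sigmatropic rearrangement to an allene. In the reactant O7 links C5 to C2, C2 carries a methyl group and a double bond to C3, and C1 and C6 share the triple bond, with the methoxymethyl group on C6. As drawn, C3-C6 forms and O7-C5 breaks. Around them, C2-O7 rises to a double bond, C3-C2 drops to a single bond, C5-C1 rises to a double bond, and C1-C6 goes from a triple to a double bond. In the product C1 is the middle atom of the allene.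

The forecaster argued that a true carbonyl at C2 should give a strong driving force even though an allene would replace the alkyne. It reasoned that the methyl group on C2 should stabilise the developing carbonyl and slightly ease the step. It judged the methoxymethyl group on C6 to be electronically mild, and it expected the barrier to stay near that of the parent propargyl system. It thought that propargyl substrates should react somewhat more slowly than their allyl analogues because the linear alkyne terminus would have to bend toward the forming bond. The forecaster expected the forming bond between C3 and C6 to be still long at the transition state, and it expected the breaking bond between O7 and C5 to be clearly stretched. It reasoned that both bonds would be far from complete, and it concluded that the transition state would be central between reactant and product.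

Now to the calculation. Its saddle point has a single imaginary frequency of 503i cm-1. For the new carbon-carbon bond, the calculation has C3-C6 at 1.52 Å at the product end of the path. The optimised saddle structure holds C3-C6 at 2.10 Å at the transition state. The forecast of 2.22 Å for C3-C6 turned out 0.12 Å too long, which counts as a hit. The breaking bond has O7-C5 at 1.42 Å at the reactant end of the path, then O7-C5 at 1.71 Å at the transition state. The forecast of 1.95 Å for O7-C5 turned out 0.24 Å too long.

The next question is the position of the saddle point on the path. Bond orders are Wiberg bond orders in the IAO basis and charges are IAO charges, at B3LYP-D3(BJ)/def2-SVP. The two bonds in question come with a bond order of 0.38 for C3-C6 at the transition state and a bond order of 0.59 for O7-C5. Around the ring the calculation has a bond order of 1.29 for C2-O7 and a bond order of 1.32 for C5-C1. Beside them stand a bond order of 1.46 for C3-C2 and a bond order of 2.33 for C1-C6. C3-C6 has made 39% of its change in bond order, and O7-C5 has made 38% of its change in bond order. The two forming and breaking bonds have made 38% of their change in bond order on average, with a synchronicity of 0.98 at the transition state. The blind forecast that the transition state would be central does not hold: the saddle point is early. C3-C6 makes up 50% of the stretching of the two forming and breaking bonds in the imaginary mode, and O7-C5 makes up 50% of the stretching of the two forming and breaking bonds in the imaginary mode. Along the path C3-C6 and O7-C5 change together. Along the path the bonds change in one stage. The oxygen O7 carries a charge of -0.34 e on O7 at the reactant end of the path, then a charge of -0.39 e on O7 at the transition state. The methylene carbon C5 carries a charge of -0.05 e on C5 at the reactant end of the path, then a charge of -0.10 e on C5 at the transition state.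

For the energies, unless the sentence names something else, read every energy as electronic energy at ωB97M-V/def2-TZVP on geometries from B3LYP-D3(BJ)/def2-SVP in the gas phase and every barrier as measured from the reactant at its lowest located minimum. The step as drawn comes with a reaction energy of -24.9 kcal/mol between the reactant and the product, each at its lowest located minimum, in electronic energy at ωB97M-V/def2-TZVP//B3LYP-D3(BJ)/def2-SVP in the gas phase. The barrier, counted from the reactant at its lowest located minimum, moves by 0.3 kcal/mol on the way from the gas phase into the SMD (solvation model based on density) continuum model of acetonitrile, at B3LYP-D3(BJ)/def2-SVP, in electronic energy: the two values count as about the same. The barrier, counted from the reactant at its lowest located minimum, moves by 0.1 kcal/mol on the way from the gas phase into the SMD (solvation model based on density) continuum model of toluene, at B3LYP-D3(BJ)/def2-SVP, in electronic energy: the two values count as about the same. Across the methods, with the saddle point and the minima on both sides kept as optimised at B3LYP-D3(BJ)/def2-SVP, the barrier in electronic energy above the reactant at its lowest located minimum in the gas phase comes to 24.9 kcal/mol at B3LYP-D3(BJ)/def2-SVP, 27.5 kcal/mol at B3LYP/6-31G(d), 22.8 kcal/mol at B3LYP-D3(BJ)/6-31G(d), 25.3 kcal/mol at B3LYP-D3(BJ)/def2-TZVP and 29.7 kcal/mol at ωB97M-V/def2-TZVP. The blind forecast of 31.0 kcal/mol for the barrier in electronic energy above the reactant at its lowest located minimum at ωB97M-V/def2-TZVP//B3LYP-D3(BJ)/def2-SVP in the gas phase turned out 1.3 kcal/mol too high, which counts as a hit.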